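`CO[C:9]1=[CH:1][CH2:2][S:3](=O)(=O)[CH2:7][CH:6]=[CH:5]1`

Sulfur S3 carries two oxygens and sits between two methylene carbons, C2 and C7. Each methylene carbon is joined to a ring double bond: C2 to C1, which is double-bonded to C9, and C7 to C6, which is double-bonded to C5. A methoxy group stands on C9, the carbon between C1 and C5. The ring counts seven atoms.

What does the step do to this ring? Drawn out, the reaction is `CO[C:9]1=[CH:1][CH2:2][S:3](=O)(=O)[CH2:7][CH:6]=[CH:5]1>>CO/[C:9]([CH:1]=[CH2:2])=[CH:5]/[CH:6]=[CH2:7].O=[S:3]=O`. The step drawn here, read from left to right, is a cheletropic loss of sulfur dioxide from a 2,7-dihydrothiepine 1,1-dioxide to a hexa-1,3,5-triene whose middle double bond is cis along the chain.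

Which bonds change? C2-S3 breaks and C7-S3 breaks, so the sulfur leaves with both oxygens. C2-C1 rises to a double bond, C6-C7 rises to a double bond, and C9-C5 rises to a double bond. C1-C9 drops to a single bond and C5-C6 drops to a single bond. The methoxy group stays on C9, an inner carbon of the new chain.

How high should the climb be? The forecaster pictured the two carbon-sulfur bonds stretching in one concerted step. It reasoned that C2 and C7 would spread their radical-like character over the growing triene, and that this would ease the climb. It thought the methoxy group on C9 would ease it further.

How should the energy of the whole step come out? The forecaster reasoned that breaking two carbon-sulfur bonds would cost energy. It thought that conjugation over six carbons would repay a good part of that cost, and that the methoxy group and the opened ring would help. It expected the products to lie above the reactant.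

What height does the calculation give? Barriers are counted from the reactant at its lowest located minimum; unless something else is named they are given in electronic energy, in the gas phase, at ωB97M-V/def2-TZVP//B3LYP-D3(BJ)/def2-SVP. The calculation gives the step a 37.1 kcal/mol barrier in electronic energy above the reactant at its lowest located minimum at ωB97M-V/def2-TZVP//B3LYP-D3(BJ)/def2-SVP in the gas phase. The blind forecast of 28.0 kcal/mol for the barrier in electronic energy above the reactant at its lowest located minimum at ωB97M-V/def2-TZVP//B3LYP-D3(BJ)/def2-SVP in the gas phase lies 9.1 kcal/mol under the calculated value.

How far does that height depend on the level? With the saddle point and the minima on both sides kept as optimised at B3LYP-D3(BJ)/def2-SVP, the barrier in electronic energy above the reactant at its lowest located minimum in the gas phase comes to 19.6 kcal/mol at B3LYP-D3(BJ)/def2-SVP, 34.4 kcal/mol at M06-2X/def2-TZVP, 27.7 kcal/mol at PBE0-D3(BJ)/def2-SVP, 30.0 kcal/mol at ωB97X-D/def2-SVP and 37.1 kcal/mol at ωB97M-V/def2-TZVP.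

Each of the other levels can be set against the geometry's own. Going from B3LYP-D3(BJ)/def2-SVP to PBE0-D3(BJ)/def2-SVP//B3LYP-D3(BJ)/def2-SVP, in electronic energy in the gas phase, raises the barrier, counted from the reactant at its lowest located minimum, by 8.1 kcal/mol. In the same way, going from B3LYP-D3(BJ)/def2-SVP to ωB97X-D/def2-SVP//B3LYP-D3(BJ)/def2-SVP, in electronic energy in the gas phase, raises the barrier, counted from the reactant at its lowest located minimum, by 10.4 kcal/mol. Likewise, going from B3LYP-D3(BJ)/def2-SVP to M06-2X/def2-TZVP//B3LYP-D3(BJ)/def2-SVP, in electronic energy in the gas phase, raises the barrier, counted from the reactant at its lowest located minimum, by 14.8 kcal/mol.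

Does a surrounding medium move the barrier? Going from the gas phase to a conductor-like polarizable continuum model of acetonitrile at B3LYP-D3(BJ)/def2-SVP, in electronic energy, moves the barrier, counted from the reactant at its lowest located minimum, by 0.2 kcal/mol, which counts as about the same, and going from the gas phase to the SMD (solvation model based on density) continuum model of acetonitrile at B3LYP-D3(BJ)/def2-SVP, in electronic energy, moves the barrier, counted from the reactant at its lowest located minimum, by 0.1 kcal/mol, which counts as about the same. Going from the gas phase to a conductor-like polarizable continuum model of toluene at B3LYP-D3(BJ)/def2-SVP, in electronic energy, moves the barrier, counted from the reactant at its lowest located minimum, by 0.1 kcal/mol, which counts as about the same, and going from the gas phase to the SMD (solvation model based on density) continuum model of toluene at B3LYP-D3(BJ)/def2-SVP, in electronic energy, moves the barrier, counted from the reactant at its lowest located minimum, by 0.0 kcal/mol, which counts as about the same.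

Where does the step lead? The path ends with a 19.3 kcal/mol reaction energy in electronic energy between the minima at the two ends of the path at ωB97M-V/def2-TZVP//B3LYP-D3(BJ)/def2-SVP in the gas phase. The same path shows a 7.3 kcal/mol reaction energy in electronic energy between the minima at the two ends of the path at B3LYP-D3(BJ)/def2-SVP in the gas phase. The separated molecules give a 20.5 kcal/mol reaction energy in electronic energy between the separate, relaxed molecules of the two sides at ωB97M-V/def2-TZVP//B3LYP-D3(BJ)/def2-SVP in the gas phase. The blind forecast of 6.0 kcal/mol for the reaction energy in electronic energy between the separate, relaxed molecules of the two sides at ωB97M-V/def2-TZVP//B3LYP-D3(BJ)/def2-SVP in the gas phase lies 14.5 kcal/mol under the calculated value.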